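Take this reaction as drawn, and read it with me from left to right: `FC(F)(F)[C:3]([CH:1]=[C:4]=[O:7])=[O:5].FC(F)[CH:6]=[O:10]>>FC(F)[C@@H:6]1[O:5][C:3](C(F)(F)F)=[CH:1][C:4](=[O:7])[O:10]1`. What sits on the atoms that react? Start with `FC(F)(F)[C:3]([CH:1]=[C:4]=[O:7])=[O:5]`. C3 carries a trifluoromethyl group, and it also carries O5 as a ketone oxygen. Its other neighbour is C1, a carbon with one hydrogen on it. C1 is joined to C4, and C4 ends the chain with O7, the two of them drawn as the ketene end of the molecule. Now look at `FC(F)[CH:6]=[O:10]`. C6 is an aldehyde carbon: it bears one hydrogen, a difluoromethyl group and O10. So where do the fluorinated groups stand? The trifluoromethyl group sits directly on C3, the difluoromethyl group sits directly on C6, and neither C1 nor C4 carries one. The step drawn here, read from left to right, is a [4+2] cycloaddition of an alpha-oxoketene with a carbonyl compound to a 1,3-dioxin-4-one.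

What happens to these atoms, then? Two bonds form, O5-C6 and C4-O10. Look at what each of them joins: the ketone oxygen O5 goes to the aldehyde carbon C6, and the aldehyde oxygen O10 goes to the ketene carbon C4. Does anything break outright? Nothing does; the other changes are changes of bond order. C6-O10 drops to a single bond. O5-C3 drops to a single bond. C1-C4 drops to a single bond. C3-C1 rises to a double bond, so the carbon-carbon double bond of the product lies between C3 and C1, where the reactant has it between C1 and C4. O7 stays on C4 on both sides of the arrow, drawn as a carbonyl oxygen.

What do you get at the end? Here is the product: `FC(F)[C@@H:6]1[O:5][C:3](C(F)(F)F)=[CH:1][C:4](=[O:7])[O:10]1`. Walk round its ring: C6, O5, C3, C1, C4, O10 and back to C6, which makes six atoms. C6 now bears its hydrogen and its difluoromethyl group and stands between the two ring oxygens O5 and O10. C3 still carries the trifluoromethyl group, C1 still carries its hydrogen, and C4 holds O7 outside the ring.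

At B3LYP-D3(BJ)/def2-SVP in the gas phase: electronic energies, counted from the complex of the two partners; a bond's progress is the share made of its change in Wiberg bond order between the path's two ends. This step's barrier is 4.1 kcal/mol and its reaction energy -24.0 kcal/mol. The saddle point in numbers: O5-C6 2.07 Å (bond order 0.23) and C4-O10 2.03 Å (bond order 0.24). The 136 steps of its class, computed alike, have a median of 24% for how far the two forming bonds have come at the saddle point, and eight of ten lie between 19% and 32%; here it is 24% on the mean: this step lies inside that span. Cut in two at their median reaction energy, -22.6 kcal/mol, these steps part so: the more downhill half has its saddle points at a median of 22%, the other half at 27%: in this class the bonds have come less far at the saddle points of the more downhill steps; this step is of the more downhill half. The 154 classes computed alike, cut in three by their median reaction energies: in the most downhill third (-108.0 kcal/mol to -35.0 kcal/mol) the classes' saddle points lie at a median of 26%, in the middle third at 39%, in the third at the uphill end (-10.0 kcal/mol to +38.3 kcal/mol) at 51%; this step's class, at -22.6 kcal/mol, is of the middle third; for related steps textbooks know this direction, the more downhill the earlier the saddle point, as the Hammond postulate. Eight of ten or more of the steps of this step's class keep within 8 points of its median; allow for as much on a next step of the class; less far the more downhill that next step is.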